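Two groups stand out in the drawing, a carboxylic acid and a primary amine, on either side of a carbon that carries two methyl groups: `CC(C)([C:7](O)=[O:6])[CH:9]([NH2:5])[CH2:1]C>>[H]/[N:5]=[CH:9]/C(C)(C)[C:7](O)([OH:6])[CH2:1]C`. The class of this step gathers steps that start from one molecule, drawn from a public data set and recomputed at one level, in each of which, as here, a carbon-carbon bond forms, a hydrogen-oxygen bond forms, a carbon-carbon bond breaks, a hydrogen-nitrogen bond breaks, a carbon-nitrogen single bond becomes a double bond and a carbon-oxygen double bond becomes a single bond. In the steps of one class the same bonds change and the same ones share an atom; the members have at most 10 non-hydrogen atoms.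

The reactant is one open-chain amino acid. C7 is the acid carbon: it bears the carbonyl oxygen O6 and a hydroxyl group, and it is joined to the carbon with the two methyl groups. That same carbon is joined to C9, which bears one hydrogen, the amine nitrogen N5 and C1. C1 is the methylene end of an ethyl group. N5 bears two hydrogens, and H5 is one of them. C7 and C9 stand one carbon apart, with the dimethyl-substituted carbon between them.

Five atoms carry the heavy changes, and H5 is the sixth partner in the bookkeeping. C9-C1 breaks and C1-C7 forms, which joins the ethyl group to the acid carbon. N5-H5 breaks and O6-H5 forms, which places H5 on the former carbonyl oxygen. C9-N5 rises to a double bond, and C7-O6 drops to a single bond. At the saddle point the reacting atoms form a ring of six atoms, running C1, C7, O6, H5, N5, C9. The product is again one open-chain molecule: C7 now bears two hydroxyl groups and the ethyl group, and C9 and N5 form an imine, each of the two with one hydrogen.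

Both barriers count from the minimum at the reactant end of the path, at B3LYP-D3(BJ)/def2-SVP, with geometries and harmonic frequencies of that level, as an ideal gas at 298.15 K and 1 atm; in this class one molecule passes through the saddle point. From electronic to Gibbs free energy a barrier adds three changes: zero-point energy, thermal enthalpy, and entropy times minus the temperature. -3.7 kcal/mol: that is the correction of this step, whose barrier is 71.4 kcal/mol in electronic energy and 67.7 kcal/mol in free energy. In the 53 steps counted for this class the median correction is -2.5 kcal/mol, four in five from -3.8 kcal/mol to -1.2 kcal/mol; this step's correction lies inside that range. A margin of 1.3 kcal/mol around the electronic barrier less 2.5 kcal/mol took in at least four in five of these steps: keep it for a further step. Applied here the rule yields 68.9 kcal/mol, the calculation 67.7 kcal/mol; that leaves 1.2 kcal/mol, which is inside the margin.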